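`C[CH:1]=[C:4]=O.COC[CH:6]=[O:8]>>COC[C@H:6]1[C@H:1](C)[C:4](=O)[O:8]1`

`O=[C:4]=[CH:1]F.COC[CH:6]=[O:8]>>COC[C@@H:6]1[C@@H:1](F)[C:4](=O)[O:8]1`

The two reactions drawn here belong to one class: read from left to right, each is a [2+2] cycloaddition of a ketene with a carbonyl compound to a beta-lactone.

The single change between the two structures is the group on C1: a methyl group in the methyl member, a fluorine atom in the fluoro member. In both reactions, C1 also bears a hydrogen and is doubly bonded to the central ketene carbon C4, which carries the ketene oxygen. The partner in both is methoxyacetaldehyde, whose aldehyde carbon C6 is doubly bonded to O8. Two bonds form, C1-C6 and C4-O8. C1-C4 drops to a single bond, and C6-O8 drops to a single bond. The varied group stands directly on C1, an atom of the new bond C1-C6. Each product is a beta-lactone, a four-membered ring of three carbons and one oxygen. The ring carries the methoxymethyl group on C6, the varied group on C1 and an exocyclic carbonyl oxygen on C4.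

The numbers compared are electronic energies at B3LYP-D3(BJ)/def2-SVP; for either member a barrier is the height above the separated molecules; one set of geometries, from the gas phase, serves both media; a gap is called only where it is larger than 1.0 kcal/mol. In the gas phase the barrier is 18.1 kcal/mol for the methyl member and 7.4 kcal/mol for the fluoro member; the gap is 10.7 kcal/mol, and the lower barrier is the fluoro member's. In a conductor-like polarizable continuum model of toluene, the methyl member has a barrier of 18.5 kcal/mol and the fluoro member one of 7.9 kcal/mol; the gap is 10.6 kcal/mol, and the lower barrier is the fluoro member's. With the change of medium the methyl member's barrier moves by +0.4 kcal/mol and the fluoro member's by +0.5 kcal/mol: the gap (the fluoro member's barrier less the methyl member's) goes from -10.7 kcal/mol to -10.6 kcal/mol and so moves by 0.1 kcal/mol. With 458 pairs of 356 reactions of this class counted, by size, the median move is 0.5 kcal/mol for a barrier and 0.3 kcal/mol for a gap, and eight gaps of ten move by 0.7 kcal/mol or less; the order that is called in the gas phase, in 335 pairs, stands in the conductor-like model of toluene in 318, is turned round in none and is too close to call in 17; the count takes in this pair too. As for a further pair of this class, the estimate of the gap in the conductor-like model of toluene is the gap in the gas phase, to within 0.7 kcal/mol in eight cases of ten; against a gap's 0.3 kcal/mol, a barrier's own median move is 0.5 kcal/mol: more, but not twice as much; the 0.7 kcal/mol comes from the spread of the gaps' moves and says nothing of the error of the continuum model. This pair's own move of the gap, 0.1 kcal/mol, lies within the 0.7 kcal/mol that covers eight cases of ten; the fluoro member has the lower barrier in the gas phase and in the conductor-like model of toluene alike: the order holds.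

How often such an estimate holds was counted on some computed cases of the class; for further cases it may hold less often.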